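The one bond to make in `c1cncc(/[CH:6]=[CH:5]/[CH:3]=[CH:1]\[CH:4]=[CH2:9])c1>>c1cncc([C@@H:6]2[CH2:9][CH:4]=[CH:1][CH:3]=[CH:5]2)c1` is C9-C6, and the bonds that change order are C4-C1, C3-C5, C9-C4, C1-C3 and C5-C6. As drawn, from left to right, this step is a 6 pi electrocyclic ring closure.

Reactant first, for my own reference. It's an open chain of six carbons, running C6, C5, C3, C1, C4, C9, with three double bonds alternating with two single bonds: C5-C6, C1-C3 and C9-C4 are drawn double, C3-C5 and C4-C1 drawn single. One chain end, C9, is a bare methylene with two hydrogens. The other end, C6, carries one hydrogen and a pyridine ring, joined through a ring carbon that has one carbon between it and the ring nitrogen. C5, C3, C1 and C4 each carry one hydrogen and nothing else. As drawn, the double bond C5-C6 is trans, with the pyridine ring and C3 on opposite sides, and the double bond C1-C3 is cis, with C5 and C4 on the same side.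

Now the changes. C9-C6 forms and joins the two chain ends. No bond breaks outright. C9-C4 drops to a single bond, C1-C3 drops to a single bond and C5-C6 drops to a single bond. C4-C1 rises to a double bond and C3-C5 rises to a double bond. What's new in `[CH:1]1=[CH:4][CH2:9][C@@H:6](c2cccnc2)[CH:5]=[CH:3]1` is the six-membered carbon ring, a cyclohexadiene: C9 is now a ring methylene, and C6 is a stereocentre bearing hydrogen, the pyridine ring, C5 and C9.

Barriers from the reactant at its lowest located minimum, in electronic energy, in the gas phase, on geometries optimised at B3LYP-D3(BJ)/def2-SVP. This step's barrier reads 28.1 kcal/mol at B3LYP-D3(BJ)/def2-SVP and 29.3 kcal/mol at ωB97M-V/def2-TZVP, a move by +1.2 kcal/mol. Among the 171 steps of its class computed alike the median move is +1.8 kcal/mol; between +1.0 kcal/mol and +3.1 kcal/mol lie eight of ten: this step lies inside that span. The barrier at B3LYP-D3(BJ)/def2-SVP with the class's median added came within 1.3 kcal/mol of the barrier at ωB97M-V/def2-TZVP in eight of ten or more of these steps: allow for as much on a next step of the class. This step's own sum, 29.9 kcal/mol, misses its barrier at ωB97M-V/def2-TZVP by 0.6 kcal/mol: within the allowance.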